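I start from what is drawn. The reactant is `C[n:1]1[cH:7][cH:6]c([NH2:8])[cH:5]1`. N1 carries a methyl group and sits in a five-membered ring between C7 and C5. C7 is joined to C6. The ring carbon between C6 and C5 carries the amino group, N8. So N8 stands one carbon away from C5.

Now the product, `C[N:1]=[CH:7][CH:6]=C1[CH-:5][NH2+:8]1`. I compare the two drawings bond by bond. N1-C5 breaks, and the five-membered ring opens. N8-C5 forms, so a three-membered ring closes over N8, C5 and the carbon between them. N1-C7 rises to a double bond. C7-C6 drops to a single bond. The bond from C6 to the carbon that carries N8 rises to a double bond, and the bond from that carbon to C5 drops to a single bond. In the product C5 is drawn with a negative formal charge and N8 with a positive one. The methyl group stays on N1 throughout.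

At the saddle point the reacting atoms form a ring of six atoms. That is the step.

Next I need an energy, and for that a convention: what follows is electronic energy at B3LYP-D3(BJ)/def2-SVP in the gas phase wherever nothing else is named, with each barrier counted from the minimum at the reactant end of the path.

How high is the climb at the level that found the geometries? The calculation gives a barrier of 97.0 kcal/mol in electronic energy above the minimum at the reactant end of the path at B3LYP-D3(BJ)/def2-SVP in the gas phase.

What do the other levels make of the same step? I take them functional by functional. For the parent functional the calculation gives a barrier of 96.4 kcal/mol in electronic energy above the minimum at the reactant end of the path at B3LYP/def2-SVP//B3LYP-D3(BJ)/def2-SVP in the gas phase. Next it gives a barrier of 98.6 kcal/mol in electronic energy above the minimum at the reactant end of the path at M06-2X/def2-TZVP//B3LYP-D3(BJ)/def2-SVP in the gas phase. Then it gives a barrier of 96.5 kcal/mol in electronic energy above the minimum at the reactant end of the path at ωB97M-V/def2-TZVP//B3LYP-D3(BJ)/def2-SVP in the gas phase.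

Where does the product end lie? The calculation gives a reaction energy of 91.8 kcal/mol in electronic energy between the minima at the two ends of the path at B3LYP-D3(BJ)/def2-SVP in the gas phase. With the parent functional it gives a reaction energy of 90.5 kcal/mol in electronic energy between the minima at the two ends of the path at B3LYP/def2-SVP//B3LYP-D3(BJ)/def2-SVP in the gas phase. Then comes a reaction energy of 90.2 kcal/mol in electronic energy between the minima at the two ends of the path at M06-2X/def2-TZVP//B3LYP-D3(BJ)/def2-SVP in the gas phase. The remaining level yields a reaction energy of 91.5 kcal/mol in electronic energy between the minima at the two ends of the path at ωB97M-V/def2-TZVP//B3LYP-D3(BJ)/def2-SVP in the gas phase.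

Now the shifts of the barrier, in the same order. As the calculation has it, at B3LYP-D3(BJ)/def2-SVP, in electronic energy, the D3(BJ) dispersion term moves the barrier, counted from the minimum at the reactant end of the path, by 0.5 kcal/mol, which counts as about the same. Then, going from B3LYP-D3(BJ)/def2-SVP to M06-2X/def2-TZVP//B3LYP-D3(BJ)/def2-SVP, in electronic energy in the gas phase, raises the barrier, counted from the minimum at the reactant end of the path, by 1.6 kcal/mol. And by the calculation, going from B3LYP-D3(BJ)/def2-SVP to ωB97M-V/def2-TZVP//B3LYP-D3(BJ)/def2-SVP, in electronic energy in the gas phase, moves the barrier, counted from the minimum at the reactant end of the path, by 0.5 kcal/mol, which counts as about the same.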